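`C[C:8]1=[C:2](c2ccccc2F)[CH2:4][C:5](=[O:9])[CH2:7]1>>C[C:8]([C:2](c1ccccc1F)=[CH2:4])=[CH2:7].[C-:5]#[O+:9]`

`C[C:8]1=[C:2](c2ncco2)[CH2:4][C:5](=[O:9])[CH2:7]1>>C[C:8]([C:2](c1ncco1)=[CH2:4])=[CH2:7].[C-:5]#[O+:9]`

As drawn, from left to right, either reaction is a cheletropic loss of carbon monoxide from a cyclic ketone to a diene.

Both reactions start from the same frame: a five-membered cyclic ketone with one carbon-carbon double bond in the ring. In the 2-fluorophenyl member and the oxazol-2-yl member alike, the ketone carbon is C5 and its oxygen is O9. Two methylene carbons, C4 and C7, flank C5. The ring double bond runs between C2 and C8, and C8 carries a methyl group. Two bonds break, C4-C5 and C7-C5, and no new bond forms between separate atoms. C5 leaves with O9 as carbon monoxide, and C5-O9 ends up as the triple bond of that small molecule. In the carbon chain left behind, C4-C2 rises to a double bond, C8-C7 rises to a double bond, and C2-C8 drops to a single bond. The one change from member to member is the group on C2. The 2-fluorophenyl member has a benzene ring there, with fluorine on the carbon next to the point of attachment. The oxazol-2-yl member has a five-membered oxazole ring, joined through the carbon between its nitrogen and oxygen. C2 has its own bonds change in order and stands next to C4, one of the two carbons that lets go of C5. The organic product is an open-chain diene with methylene ends at C4 and C7.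

At 1.0 kcal/mol or less a gap counts as too close to call; each structure is optimised at B3LYP-D3(BJ)/def2-SVP, and the harmonic frequencies are computed on it at the same level; either member's barrier starts from the reactant at its lowest located minimum; every barrier below is computed at B3LYP-D3(BJ)/def2-SVP in the gas phase; the zero-point-corrected energy is the electronic energy plus the zero-point energy of the harmonic vibrations.

The 2-fluorophenyl member's barrier stands at 55.8 kcal/mol and the oxazol-2-yl member's at 56.8 kcal/mol in electronic energy: 1.0 kcal/mol apart, and so too close to call.

In the zero-point-corrected energy one finds a barrier of 53.5 kcal/mol for the 2-fluorophenyl member and of 54.6 kcal/mol for the oxazol-2-yl member: the 2-fluorophenyl member has the lower barrier, by 1.1 kcal/mol.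

The 2-fluorophenyl member's barrier moves by -2.3 kcal/mol from electronic energy to the zero-point-corrected energy, the oxazol-2-yl member's by -2.2 kcal/mol; taken as the oxazol-2-yl member's barrier less the 2-fluorophenyl member's, the gap is +1.0 kcal/mol in electronic energy and +1.1 kcal/mol in the zero-point-corrected energy, a move of 0.1 kcal/mol.

With 320 pairs of 264 reactions of this class counted, barriers move by 2.6 kcal/mol in the median, gaps by 0.1 kcal/mol, each taken without its sign; in eight of ten pairs the gap moves by 0.2 kcal/mol at most; among the 131 pairs with a called gap in electronic energy the order is the same in the zero-point-corrected energy for 125, the other way round for none and too close to call for 6; this pair is among those counted.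

Should a further pair of this class come up, what the gap is in electronic energy serves as the estimate in the zero-point-corrected energy, and eight of ten stay within 0.2 kcal/mol of that; a single barrier is another matter: its median move, 2.6 kcal/mol, is at least twice the gap's, 0.1 kcal/mol; none of these numbers says how accurate the harmonic treatment is.

With 0.1 kcal/mol, the move of this pair's gap lies within the allowance of 0.2 kcal/mol; the order of the two is too close to call in electronic energy and called in the zero-point-corrected energy, with the 2-fluorophenyl member the lower.

How often such an estimate holds was counted on some computed cases of the class; for further cases it may hold less often.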